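For the reaction `C[C@@H:3]([OH:8])[C@@H:2](O)[N:7](O)O>>C[C@H:3]([N:7](O)O)[CH:2](O)[OH:8]`, how high is the barrier and what does the transition state look like?

The forecaster could see the two structures, the bonds that change, the level and the medium, and it could see no number of the calculation. In the reactant, C3 carries a methyl group and the hydroxyl oxygen O8, while C2 carries another hydroxyl group and the dihydroxyamino group through N7. In the product, N7 is bonded to C3, and C2 bears two hydroxyl groups, one of them through O8. C3-N7 and C2-O8 form, and C3-O8 and C2-N7 break, so the two groups trade places between neighbouring carbons. The reacting atoms C2, C3, N7 and O8 form a ring of four atoms at the transition state.

The forecaster reasoned that both groups would bridge the carbon-carbon bond at once. It thought that both carbons would have to be partly trigonal and both migrating atoms partly hypervalent. Although a lone pair of the hydroxyl group on C2 can assist cleavage of C2-N7, the forecaster mistakenly argued that no lone-pair-assisted fragmentation would be available to lean on. The forecaster expected this to cost more than a simple substitution or elimination would cost. The forecaster reasoned that the hydroxyl group on C2 would give lone-pair density to that carbon as the carbon-nitrogen bond stretched. It expected the lone pair on N7 to help the group bridge toward C3. It expected the methyl group on C3 to ease partial positive character at that carbon. The forecaster judged that these effects would soften the barrier only modestly. It guessed one value for that barrier.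

The forecaster expected C2-N7 to be stretched at the transition state. It reasoned that C2-O8 would be somewhat shorter than C2-N7, since oxygen was the smaller atom and the migrating hydroxyl group would be on its way. The forecaster judged reactant and product to be of similar stability. It concluded that the transition state would be central, with nothing pushing it toward either end.

For the energy of the step, unless something else is named, an energy here is an electronic energy at ωB97M-V/def2-TZVP on geometries from B3LYP-D3(BJ)/def2-SVP in the gas phase, and a barrier is counted from the minimum at the reactant end of the path. In the calculation, keeping the structures of the saddle point and of the minima on both sides as B3LYP-D3(BJ)/def2-SVP gave them, the barrier in electronic energy above the minimum at the reactant end of the path in the gas phase is 88.7 kcal/mol at B3LYP-D3(BJ)/def2-SVP, 98.8 kcal/mol at M06-2X/def2-TZVP and 94.8 kcal/mol at ωB97M-V/def2-TZVP. The blind forecast of 55.0 kcal/mol for the barrier in electronic energy above the minimum at the reactant end of the path at ωB97M-V/def2-TZVP//B3LYP-D3(BJ)/def2-SVP in the gas phase was 39.8 kcal/mol too low. The step as a whole comes out with a reaction energy in electronic energy between the minima at the two ends of the path at ωB97M-V/def2-TZVP//B3LYP-D3(BJ)/def2-SVP in the gas phase that comes to -4.7 kcal/mol. At this level and between these minima, the step is more downhill than the forecast of similar stability suggested.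

Next comes the geometry of the saddle point, starting at C2. The optimised structure has C2-O8 measuring 2.01 Å at the transition state, on the way to C2-O8 measuring 1.41 Å at the product end of the path. The blind forecast of 1.95 Å for C2-O8 at the transition state was 0.06 Å too short, which counts as a hit. The carbon-nitrogen bond at the same carbon runs from C2-N7 measuring 1.48 Å at the reactant end of the path to C2-N7 measuring 2.27 Å at the transition state. The forecast of 2.05 Å for C2-N7 was 0.22 Å too short. C3 carries the remaining two bonds, with C3-N7 measuring 2.29 Å beside C3-O8 measuring 1.95 Å. C2-O8 at the transition state, 2.01 Å, is longer than C3-O8, 1.95 Å.

How far each bond has come is the next question, and the charges are IAO charges and the bond orders are of Wiberg's kind, in the IAO basis, at B3LYP-D3(BJ)/def2-SVP. Of the forming bonds, C3-N7 has made 27% of its change in bond order at the transition state, and C2-O8 has made 30% of its change in bond order. Of the breaking bonds, C3-O8 has made 62% of its change in bond order, and C2-N7 has made 82% of its change in bond order. The bond order of C3-N7 at the transition state, 0.28, and that of C2-O8, 0.31, are about the same, and the bond order of C3-O8 at the transition state, 0.38, is larger than that of C2-N7, 0.18. Along the path the bonds change in one stage, and along the path C2-N7 changes before C2-O8. The saddle point has a synchronicity of 0.71 at the transition state. On average the four forming and breaking bonds stand at 50% of their change in bond order at the transition state. The blind forecast that the transition state would be central holds: the transition state is central.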